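`CC(C)/[CH:7]=[S+:3]/[O-:4].FC(F)(F)[C:5]#[CH:2]`

Start with the ring of five atoms C7, S3, O4, C2 and C5, the place where the bonds change in this reaction: `CC(C)/[CH:7]=[S+:3]/[O-:4].FC(F)(F)[C:5]#[CH:2]>>CC(C)[C@H:7]1[S:3][O:4][CH:2]=[C:5]1C(F)(F)F`. The step drawn here, read from left to right, is a 1,3-dipolar cycloaddition of a sulfine (a thiocarbonyl oxide) to an alkyne.

Read the left side with me. In the sulfine, C7 carries an isopropyl group and a hydrogen and is double-bonded to S3, which bears a formal positive charge. O4, on the sulfur, bears a formal negative charge. In the alkyne, C5 carries the trifluoromethyl group and is triple-bonded to C2, which carries a hydrogen. What has to happen? Two bonds form, C7-C5 and O4-C2. In the drawn structures C7-S3 drops to a single bond, and C5-C2 drops to a double bond. On the right you see a neutral ring of five atoms, with both formal charges gone.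

So what is open? How high is the barrier of this step? From which point do you count it? How far does the number move when the method changes? And where does the step end up?

You need a convention for any number at all: unless something else is named, an energy here is an electronic energy at ωB97M-V/def2-TZVP on geometries from B3LYP-D3(BJ)/def2-SVP in the gas phase, and a barrier is counted from the separated molecules. For this step you get a 16.2 kcal/mol barrier in electronic energy above the separated molecules at ωB97M-V/def2-TZVP//B3LYP-D3(BJ)/def2-SVP in the gas phase.

Is that the only starting point? Look at the reactant end of the path, where the two partners sit together. From there you get a 21.5 kcal/mol barrier in electronic energy above the complex of the two partners at ωB97M-V/def2-TZVP//B3LYP-D3(BJ)/def2-SVP in the gas phase. How far apart do the two zeros lie? Counted from the complex of the two partners the barrier in electronic energy at B3LYP-D3(BJ)/def2-SVP in the gas phase is 8.9 kcal/mol higher than counted from the separated molecules. The depth of the complex is no sharp number here: in a double-zeta basis close partners borrow each other's basis functions, and that lowers both the complex and the transition state by a few kcal/mol against the separated molecules.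

Now turn to the method. What does each one give for this saddle point? Keeping the structures of the saddle point and of the minima on both sides as B3LYP-D3(BJ)/def2-SVP gave them, the barrier in electronic energy above the separated molecules in the gas phase is 5.0 kcal/mol at B3LYP-D3(BJ)/def2-SVP, 13.3 kcal/mol at B3LYP/6-31G(d), 16.5 kcal/mol at M06-2X/def2-TZVP, 13.3 kcal/mol at ωB97X-D/6-311+G(d,p) and 16.2 kcal/mol at ωB97M-V/def2-TZVP. And how far does each move from the method behind the geometries? Take them one at a time. Set against B3LYP-D3(BJ)/def2-SVP, B3LYP/6-31G(d)//B3LYP-D3(BJ)/def2-SVP raises the barrier, counted from the separated molecules, by 8.3 kcal/mol, both in electronic energy in the gas phase. Next in line, set against B3LYP-D3(BJ)/def2-SVP, M06-2X/def2-TZVP//B3LYP-D3(BJ)/def2-SVP raises the barrier, counted from the separated molecules, by 11.4 kcal/mol, both in electronic energy in the gas phase. And the third: set against B3LYP-D3(BJ)/def2-SVP, ωB97X-D/6-311+G(d,p)//B3LYP-D3(BJ)/def2-SVP raises the barrier, counted from the separated molecules, by 8.2 kcal/mol, both in electronic energy in the gas phase.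

Where does the step lead? The calculation gives a reaction energy of -56.0 kcal/mol in electronic energy between the minima at the two ends of the path at ωB97M-V/def2-TZVP//B3LYP-D3(BJ)/def2-SVP in the gas phase. The step shows a reaction energy of -66.5 kcal/mol in electronic energy between the minima at the two ends of the path at B3LYP-D3(BJ)/def2-SVP in the gas phase.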